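The bonds to be made and broken can be read off the labelled reaction `C[S:1](C)=O.C1CCC([C:7](=[O:4])[O:3][OH:9])C1>>C[S:1](C)(=O)=[O:9].C1CCC([C:7]([OH:4])=[O:3])C1`: S1-O9 and H9-O4 form, while O9-H9 and O9-O3 break. Two further bonds, O3-C7 and C7-O4, stay in place and change from drawn double to single or the reverse.

The step drawn here, read from left to right, is an oxidation of a sulfoxide to a sulfone by a peracid.

Which molecule brings which atoms? The sulfoxide `C[S:1](C)=O` is dimethyl sulfoxide, and it brings S1. The peracid `[O:4]=[C:7]([O:3][OH:9])C1CCCC1` brings C7, O3, O4, O9 and H9. Neither molecule carries a formal charge as drawn.

What sits on the reacting atoms? S1 bears two methyl groups and one oxygen atom, and that oxygen has no label because none of its bonds is among those that form or break. C7 bears a double bond to O4, a single bond to O3, and a cyclopentane ring, a ring of five carbons joined to C7 through one of them. From C7 the peroxy chain runs through O3 and O9 to H9, which makes H9 the hydrogen on the end of that chain.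

What becomes of O9? It gives up its bonds to O3 and to H9 and ends attached to S1 alone. The sulfur product `C[S:1](C)(=O)=[O:9]` is dimethyl sulfone: S1 now bears its two methyl groups, the unlabelled oxygen and O9, and both oxygens are drawn with double bonds to sulfur.

What becomes of the other end of the peracid? H9 ends on O4, where the new H9-O4 bond closes the hydroxyl group of the product. O3-C7 rises to a double bond, and C7-O4 drops to a single bond. The two oxygens on C7 thus swap their drawn roles: O3 is the carbonyl oxygen of the product and O4 the hydroxyl oxygen. That product, `[O:3]=[C:7]([OH:4])C1CCCC1`, is cyclopentanecarboxylic acid, and its ring stands on C7 as it did in the peracid.

Of all the hydrogens in the two molecules, H9 is the one that changes its partner. The methyl groups on S1 and the ring on C7 keep every bond as drawn.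

How far a bond has come means the share that it has made of its change in Wiberg bond order between the path's two ends; energies are electronic, at B3LYP-D3(BJ)/def2-SVP, in the gas phase, counted from the complex of the two partners. 13.9 kcal/mol up to the saddle point, -65.4 kcal/mol from end to end of the path. The saddle point in numbers: S1-O9 2.09 Å (bond order 0.35), H9-O4 1.65 Å (bond order 0.15), O9-H9 1.01 Å (bond order 0.72) and O9-O3 1.82 Å (bond order 0.50).

On the mean the four forming and breaking bonds have come 25% of their way at the saddle point; the 47 steps of its class computed alike show a median of 24%, eight of ten between 21% and 26%: this step lies at the upper edge of that span, within a point of its end. Halved at the median of their reaction energies, -64.1 kcal/mol, these steps show a median of 23% at the saddle points of the more downhill half and of 25% in the other half: 2 points apart, the more downhill half the less far along, but step by step the tie is weak (a correlation of +0.46 between reaction energy and progress; under +0.50): in this class the two halves do not part clearly; this step is of the more downhill half. Three classes, computed alike and ordered by their median reaction energies, each with that median and, behind it, the median of how far the bonds have come at its saddle points: this step's class, 47 steps: -64.1 kcal/mol, 24%; a transfer of two hydrogens from an amine borane to an imine, 82 steps: -20.6 kcal/mol, 38%; a [2+2] cycloreversion of a cyclobutanone to a ketene and an alkene, 35 steps: +22.7 kcal/mol, 52%. In this step's class the bonds have come within 3 points of the class's median in eight of ten or more of the steps: so much to allow for on a next step of the class. Oxidised sulfur needs a larger basis than def2-SVP. With the geometries unchanged, a better level, ωB97M-V/def2-TZVP, gives this step a reaction energy of -79.7 kcal/mol. At ωB97M-V/def2-TZVP the median reaction energy for this step's class would be about -78 kcal/mol in place of -64.1 kcal/mol.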